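Let us put the whole step on the board and read it slowly: `[BH3-:9][NH3+:3].C1CC[C:2](=[O:6])C1>>[BH2:9][NH2:3].C1CC[CH:2]([OH:6])C1`. On the left, B9 is bonded to N3. B9 carries H9 and two further hydrogens, and N3 carries H3 and two further hydrogens. As drawn, B9 has a formal negative charge and N3 a formal positive one. The other molecule is a five-membered carbon ring, and C2 is the ring atom with the double bond to O6. C2 has two ring methylene groups beside it and no hydrogen of its own.

On the right, the former H9 sits on C2 and the former H3 sits on O6, so the ring now carries a hydroxyl group. Boron and nitrogen each keep two hydrogens. Reading across, H3-O6 and H9-C2 are the new bonds, while H3-N3 and B9-H9 are lost. C2-O6 drops to a single bond.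

The step drawn here, read from left to right, is a transfer of two hydrogens from an amine borane to a carbonyl group.

The saddle point and the minima on both sides are optimised at B3LYP-D3(BJ)/def2-SVP, and each other level we use is a single point on those structures. So we have three questions for the board. How high is the barrier at the level of the optimisation? What do the other two levels give for this saddle point? And how large is each shift?

Our convention for the board: barriers are counted from the separated molecules; unless something else is named they are given in electronic energy, in the gas phase, at B3LYP-D3(BJ)/def2-SVP. For the saddle point, the calculation has a barrier of 2.7 kcal/mol in electronic energy above the separated molecules at B3LYP-D3(BJ)/def2-SVP in the gas phase. The first single point gives a barrier of 5.5 kcal/mol in electronic energy above the separated molecules at M06-2X/6-311+G(d,p)//B3LYP-D3(BJ)/def2-SVP in the gas phase. The second single point brings a barrier of 8.3 kcal/mol in electronic energy above the separated molecules at ωB97M-V/def2-TZVP//B3LYP-D3(BJ)/def2-SVP in the gas phase.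

Now we turn from the saddle point to the two sides of the step. Starting again from the optimisation level, we write down a reaction energy in electronic energy between the separate, relaxed molecules of the two sides at B3LYP-D3(BJ)/def2-SVP in the gas phase that comes to -15.0 kcal/mol. The next entry on the board is a reaction energy in electronic energy between the separate, relaxed molecules of the two sides at M06-2X/6-311+G(d,p)//B3LYP-D3(BJ)/def2-SVP in the gas phase that comes to -19.3 kcal/mol. Beneath it we write a reaction energy in electronic energy between the separate, relaxed molecules of the two sides at ωB97M-V/def2-TZVP//B3LYP-D3(BJ)/def2-SVP in the gas phase that comes to -16.5 kcal/mol.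

Back to the barrier, then, and to our last question: how large is each shift against the level of the optimisation?

In electronic energy in the gas phase, the change from B3LYP-D3(BJ)/def2-SVP to M06-2X/6-311+G(d,p)//B3LYP-D3(BJ)/def2-SVP raises the barrier, counted from the separated molecules, by 2.8 kcal/mol. In electronic energy in the gas phase, the change from B3LYP-D3(BJ)/def2-SVP to ωB97M-V/def2-TZVP//B3LYP-D3(BJ)/def2-SVP raises the barrier, counted from the separated molecules, by 5.6 kcal/mol.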